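Read the groups straight off the drawing: `C[C:1]#[N+:9][N-:2][C:5](c1ccoc1)=[C:6](C)[CH3:8]>>C/[CH:1]=[N:9]/[N:2]=[C:5](/c1ccoc1)[C:6](C)=[CH2:8]`. What sits at and next to the reacting atoms? C1 carries a methyl group, C8 is itself a methyl carbon on C6, a second methyl group stands on C6, and a furan ring stands on C5. As drawn, from left to right, this step is a [1,6] shift of hydrogen from a methyl group, cis to the dipole on the far carbon of the vinyl group, to the nitrile carbon of an N-vinyl nitrile imine, giving an azine. This shift is one of two rival steps of this nitrile imine, and this calculation does not show it to beat the other, ring closure to a 4H-pyrazole.

What do you have on each side? On the left stands the nitrile imine, a neutral molecule with two formal charges, plus on N9 and minus on N2, and a triple bond between N9 and C1. On the right stands the azine, with no formal charges at all, two carbon-nitrogen double bonds on either side of N9 and N2, and a carbon-carbon double bond ending in a methylene group.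

Which bond is new? H8-C1 forms, and C1 now holds a hydrogen beside its methyl group. Which one is gone? H8-C8 breaks, and C8 is left with two hydrogens. Now walk along the drawn bonds between those two ends. C8-C6 rises to a double bond. C6-C5 drops to a single bond. C5-N2 rises to a double bond. N9-C1 is drawn triple on the left and double on the right.

Everything here is at B3LYP-D3(BJ)/def2-SVP in the gas phase, the geometries and harmonic frequencies too; in this class one molecule becomes another; both reaction energies are taken between the reactant and the product, each at its lowest located minimum, the reactant side's energy being taken off the product side's; 298.15 K, every species an ideal gas at 1 atm; the entropy term means minus the temperature times the entropy of the product side less that of the reactant side, so lost entropy shows as a plus. In electronic energy the reaction energy is -21.9 kcal/mol, in free energy -20.5 kcal/mol: this step's correction comes to +1.4 kcal/mol. The entropy term, taken alone, is +1.3 kcal/mol: the number of molecules does not change, so translation stays and most of rotation too; zero-point energy and thermal enthalpy account for the other +0.1 kcal/mol of the correction. Taking every class together, over 17,607 computed steps in which one molecule becomes another, none larger than 26 non-hydrogen atoms, the corrections have their median at +0.1 kcal/mol; -1.6 kcal/mol to +3.1 kcal/mol holds four in five; without a class to go by, the rule by the count of molecules gives the estimate: the electronic reaction energy itself, with a margin of 3.0 kcal/mol. Within the class, over 99 counted steps, the correction has its median at +1.4 kcal/mol; +0.6 kcal/mol to +2.5 kcal/mol holds four of five; this step's own correction lies inside that range. Knowing the class sharpens the estimate: add 1.4 kcal/mol to the electronic reaction energy of a further step to reach the one in free energy, margin 1.1 kcal/mol, and at least four in five of the counted corrections lie that near the median; the margins told here describe the correction's spread, not the reaction energy's accuracy; the class's margin, 1.1 kcal/mol, is more than half of its median correction's 1.4 kcal/mol: the class's rule tells the sign of the correction rather than its size. Worked on this step, the rule by the count of molecules keeps -21.9 kcal/mol; the calculation has -20.5 kcal/mol; the two lie 1.4 kcal/mol apart, inside the count's margin of 3.0 kcal/mol. The class's rule on this step: -21.9 kcal/mol plus 1.4 kcal/mol gives -20.5 kcal/mol, which is the computed value to the tenth; on this step the class's rule is the closer of the two.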